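Reading this as a synthetic chemist, I want three plain things from the calculation: how high the barrier is, where the top of the climb lies, and how far the new bonds have come there.

At the reactant end of the path every bond is still as drawn. There are two molecules, `C/[CH:1]=[N+:5](/C)[O-:3]` and `C[C:6](CO)=[CH2:9]`, and the drawing takes them to `C[C@H:1]1[N:5](C)[O:3][CH2:9][C@@:6]1(C)CO`.

As drawn, from left to right, this step is a 1,3-dipolar cycloaddition of a nitrone to an alkene.

Start with the first molecule. C1 carries a methyl group and one hydrogen and is double-bonded to N5. N5 carries a methyl group and a positive formal charge, and it is joined to O3, which has the negative formal charge. In the alkene, C6 carries a methyl group and a hydroxymethyl group and is double-bonded to the methylene end, C9.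

Two bonds must form: C1-C6 and O3-C9. C1-N5 drops to a single bond, and so does C6-C9. The product holds a ring of five atoms: C1, C6, C9, O3 and N5. The formal charges on N5 and O3 are gone from the drawing of the product, and O3 is now joined to both N5 and C9. C6 ends up bonded to four carbons, and the hydroxymethyl group on it is carried through as drawn. The transition state in this calculation is endo, with methyl as the reference group.

For the numbers that come now, the setting, unless another is named: electronic energy, B3LYP-D3(BJ)/def2-SVP, the gas phase, with a barrier measured from the complex of the two partners. Likewise, by bond order is meant the Wiberg bond order in the IAO basis, by charge the IAO charge.

Where do the atoms of the two new bonds stand at the start of the stretch, and what is the energy there? 1% of the way along the stretch of the path in which the bonds change, the electronic energy at B3LYP-D3(BJ)/def2-SVP in the gas phase lies 7.4 kcal/mol above the complex of the two partners; C1-C6 measures 2.76 Å (bond order 0.05), O3-C9 measures 2.51 Å (0.07).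

How high is the climb? In the calculation it comes to a barrier of 19.9 kcal/mol at B3LYP-D3(BJ)/def2-SVP in the gas phase, in electronic energy, above the complex of the two partners, and beside it stands a barrier of 24.5 kcal/mol at ωB97M-V/def2-TZVP//B3LYP-D3(BJ)/def2-SVP in the gas phase, in electronic energy, above the complex of the two partners.

Where does the transition state lie? The transition state lies at 50% of the stretch of the path in which the bonds change.

How far have C1-C6 and O3-C9 come at that point? At the transition state the two forming bonds stand, on average, at 41% of their change in bond order; under 40% counts as early and over 60% as late, so it is central; the per cent of the stretch measures something else, the place on the way. Along the path the bonds change in one stage.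

On the other side of the transition state, the bonds to look at are again C1-C6 and O3-C9. 77% of the way along the stretch of the path in which the bonds change, the electronic energy at B3LYP-D3(BJ)/def2-SVP in the gas phase lies 9.0 kcal/mol above the complex of the two partners; C1-C6 measures 1.86 Å (bond order 0.76), O3-C9 measures 1.79 Å (0.73).

At 77% of that stretch the path is not yet at its end: the energy there lies 29.1 kcal/mol above the minimum at the product end of the path. The step as a whole carries a reaction energy of -20.1 kcal/mol at B3LYP-D3(BJ)/def2-SVP in the gas phase, in electronic energy, between the minima at the two ends of the path.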